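How far along its path does the saddle point of this step lie, and where does that stand among steps of its kind?

Let us begin at the reactant end of the path, before any bond has started to change, with the reaction as drawn: `[CH3:5][OH:3].COc1cccc([C:8](C(F)F)=[O:4])c1>>[CH2:5]=[O:3].COc1cccc([C@H:8](C(F)F)[OH:4])c1`. As drawn, from left to right, this step is an uncatalysed transfer of two hydrogens from an alcohol to a carbonyl group.

Take the two molecules at that end one at a time. The alcohol is methanol, `[CH3:5][OH:3]`. Its carbon, C5, carries the oxygen O3 and three hydrogens, and one of those hydrogens is named H5. O3 carries the hydroxyl hydrogen, named H3. Methanol therefore brings two named hydrogens on two neighbouring atoms, one on carbon and one on oxygen, and C5 bears no group beyond its hydrogens and O3.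

The carbonyl partner is the ketone `COc1cccc([C:8](=[O:4])C(F)F)c1`. Its carbonyl carbon is C8, joined to the oxygen O4 by a double bond. C8 holds two further groups. One is a difluoromethyl group, whose carbon carries both fluorines and one hydrogen. The other is a benzene ring, and that ring bears a methoxy group meta to C8. Both molecules are drawn neutral, with no formal charge on any atom.

Now read across the arrow. H5 leaves C5 and lands on C8: H5-C5 breaks and H5-C8 forms. H3 leaves O3 and lands on O4: O3-H3 breaks and H3-O4 forms. Two bonds form and two break, all in the same step, and both hydrogens cross from the methanol to the ketone. Between the heavy atoms, C5-O3 rises to a double bond and C8-O4 drops to a single bond. That makes six bonds that change, and the drawing shows no other bond changing in either molecule.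

At the product end stand two new molecules. One is formaldehyde, `[CH2:5]=[O:3]`, in which C5 keeps its two remaining hydrogens and is double-bonded to O3. The other is the alcohol `COc1cccc([C@@H:8]([OH:4])C(F)F)c1`. Its C8 now carries four different groups: the former H5, the hydroxyl oxygen O4 with the former H3 on it, the difluoromethyl group and the methoxy-bearing ring. C8 is thus a stereocentre, drawn here with one configuration.

At B3LYP-D3(BJ)/def2-SVP in the gas phase: electronic energies, counted from the complex of the two partners; a bond's progress is the share made of its change in Wiberg bond order between the path's two ends. The barrier comes to 33.0 kcal/mol, the reaction energy to +5.3 kcal/mol. The saddle point has H5-C8 at 1.35 Å (bond order 0.45), H3-O4 at 1.16 Å (bond order 0.47), H5-C5 at 1.34 Å (bond order 0.47) and O3-H3 at 1.23 Å (bond order 0.40). At the saddle point the four forming and breaking bonds have come 53% of their way on the mean; its class, 40 steps computed alike, has a median of 51%, with eight of ten from 47% to 54%: this step lies at the upper edge of that span, within a point of its end. Halved at the median of their reaction energies, +5.8 kcal/mol, these steps show a median of 50% at the saddle points of the less uphill half and of 53% in the other half: in this class the bonds have come less far at the saddle points of the less uphill steps; this step is of the less uphill half. Beside two other classes computed alike, from the most downhill on, each with its median reaction energy and the median of how far the bonds have come at its saddle points: 74 steps of the kind a 1,2-shift of hydrogen in a singlet carbene: -53.6 kcal/mol, 48%; 468 steps of the kind a 1,3-dipolar cycloaddition of an azide to an alkene: -20.4 kcal/mol, 35%; this step's own class, 40 steps: +5.8 kcal/mol, 51%. On a next step of this step's class allow for 4 points to either side of the class's median: eight of ten or more of its steps lie within that; less far the less uphill that next step is.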